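`CC[C@@:3]1(CC#N)[CH2:6][C:4](=O)[O:2]1`

The bonds to be made and broken all lie among four labelled atoms, C3, O2, C4 and C6, in this reaction: `CC[C@@:3]1(CC#N)[CH2:6][C:4](=O)[O:2]1>>CC[C:3](CC#N)=[CH2:6].O=[C:4]=[O:2]`.

The step drawn here, read from left to right, is a loss of carbon dioxide from a beta-lactone ([2+2] cycloreversion to an alkene).

What is the reactant? It is one neutral molecule, `CC[C@@:3]1(CC#N)[CH2:6][C:4](=O)[O:2]1`, built around a four-membered ring. Walking round the ring from C3 leads to C6, then to C4, then to O2, and from O2 back to C3. The ring is a cyclic ester: O2 is the ester oxygen and C4 is the ester carbon.

What sits at each reacting atom? C3 carries four different groups: O2 and C6 in the ring, and outside it an ethyl group and a cyanomethyl group. It bears no hydrogen, and the drawing fixes its configuration as a stereocentre. C6 is a ring methylene with two hydrogens, bonded to C3 and C4. C4 bears no hydrogen; it is bonded to C6 and O2 and holds a carbonyl oxygen outside the ring. O2 has just its two ring bonds, to C3 and C4.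

Which bonds change? Two single bonds of the ring break, C6-C4 and C3-O2, and these are opposite sides of the ring. The other two sides remain, and each gains in order: C6-C3 rises to a double bond, and O2-C4 rises to a double bond. The ethyl and cyanomethyl groups have no bond among these four, and the carbonyl oxygen on C4 keeps its double bond.

What is new in the products? The ring is gone and two molecules stand in its place. The alkene `[CH2:6]=[C:3](CC)CC#N` has a terminal methylene end, C6, and C3 is no longer a stereocentre. The carbon dioxide, `O=[C:4]=[O:2]`, has C4 double-bonded to both its oxygens.

In this class one molecule passes through the saddle point; level, geometries and harmonic frequencies: B3LYP-D3(BJ)/def2-SVP; an ideal gas, 298.15 K, 1 atm; barriers count from the reactant at its lowest located minimum.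

From electronic to Gibbs free energy a barrier adds three changes: zero-point energy, thermal enthalpy, and entropy times minus the temperature.

A correction of -3.2 kcal/mol leads from 35.8 kcal/mol in electronic energy to 32.6 kcal/mol in free energy.

The entropy term alone comes to -1.1 kcal/mol: a single molecule keeps its translation and nearly all its rotation on the way to the saddle point.

170 reactions of the class are counted: their median correction is -2.9 kcal/mol, and four of five run from -3.4 kcal/mol to -2.3 kcal/mol; here it lies inside that range.

A margin of 0.6 kcal/mol around the electronic barrier less 2.9 kcal/mol took in at least four in five of these reactions: keep it for a further reaction.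

For this reaction the median correction gives 32.9 kcal/mol, the computed barrier 32.6 kcal/mol: a gap of 0.3 kcal/mol, inside the margin.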